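`COC(=O)C[N+:4]([B-:2](F)(F)[CH2:3][CH:7]=[CH2:9])=[CH2:8]>>COC(=O)C[N:4]([B:2](F)F)[CH2:8][CH2:9][CH:7]=[CH2:3]`

`F[B-:2](F)([CH2:3][CH:7]=[CH2:9])[N+:4](C1CC1)=[CH2:8]>>F[B:2](F)[N:4](C1CC1)[CH2:8][CH2:9][CH:7]=[CH2:3]`

The two reactions drawn here belong to one class: read from left to right, each is a transfer of the allyl group from boron to the imine carbon within the adduct of an allylborane with an imine, over a ring of six, giving an aminoborane.

One group separates the two drawings: the group on N4. In the (methoxycarbonyl)methyl member, N4 carries a methylene group tied to a methyl ester; in the cyclopropyl member, N4 carries a three-membered carbon ring, attached through one of its ring carbons. The rest of the two starting molecules is the same. Each is an overall neutral adduct with a formal plus charge on N4 and a formal minus charge on B2. B2 holds two fluorines, the allyl chain through C3, and N4, while N4 is double-bonded to the methylene carbon C8. The allyl chain runs C3, C7, C9, with the double bond between C7 and C9.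

In both members, C9-C8 forms and C3-B2 breaks in the same step. C9-C7 drops to a single bond, C7-C3 rises to a double bond, and N4-C8 drops to a single bond. The changed group sits directly on N4, one of the reacting atoms, though it is attached outside the reacting ring. Each product is a neutral aminoborane: N4 bears its own group, the difluoroboryl boron B2, and a butenyl chain running C8, C9, C7, C3, which ends in the C7-C3 double bond.

Every barrier below is an electronic energy in the gas phase; at 1.0 kcal/mol or less a gap counts as too close to call; each structure is the one optimised at B3LYP-D3(BJ)/def2-SVP, whatever the level of its energy; the zero of both barriers is the reactant at its lowest located minimum.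

For the (methoxycarbonyl)methyl member the barrier at B3LYP-D3(BJ)/def2-SVP is 4.4 kcal/mol, for the cyclopropyl member it is 6.6 kcal/mol, a gap of 2.2 kcal/mol with the (methoxycarbonyl)methyl member as the lower.

The (methoxycarbonyl)methyl member comes to a barrier of 5.6 kcal/mol at B3LYP-D3(BJ)/def2-TZVP, the cyclopropyl member to one of 7.9 kcal/mol: the two lie 2.3 kcal/mol apart, and the (methoxycarbonyl)methyl member has the lower barrier.

The change from B3LYP-D3(BJ)/def2-SVP to B3LYP-D3(BJ)/def2-TZVP moves the (methoxycarbonyl)methyl member's barrier by +1.2 kcal/mol and the cyclopropyl member's by +1.3 kcal/mol; the gap between the two, counted as the cyclopropyl member's barrier less the (methoxycarbonyl)methyl member's, changes from +2.2 kcal/mol to +2.3 kcal/mol, by 0.1 kcal/mol.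

Over 182 counted pairs, made of 134 reactions of this class, the median size of a barrier's move is 1.4 kcal/mol, that of a gap's move 0.2 kcal/mol; 0.5 kcal/mol or less is the move of eight gaps in ten; where the gap is called at B3LYP-D3(BJ)/def2-SVP, in 117 pairs, the order holds at B3LYP-D3(BJ)/def2-TZVP in 109, turns in none and is too close to call in 8; this pair is among those counted.

For a further pair of this class, the estimate of the gap at B3LYP-D3(BJ)/def2-TZVP is the gap at B3LYP-D3(BJ)/def2-SVP, to within 0.5 kcal/mol in eight cases of ten; a single barrier is another matter: its median move, 1.4 kcal/mol, is at least twice the gap's, 0.2 kcal/mol; these numbers are on the change of level alone, not on how true either level is.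

With 0.1 kcal/mol, the move of this pair's gap lies within the allowance of 0.5 kcal/mol; and the order stands: the lower barrier is the (methoxycarbonyl)methyl member's at B3LYP-D3(BJ)/def2-SVP and at B3LYP-D3(BJ)/def2-TZVP.

How often such an estimate holds was counted on some computed cases of the class; for further cases it may hold less often.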